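A forecaster looking only at the drawn structures would see the atoms, the bonds that change and the level of the calculation, and it would see no computed number. The drawing offers this: `CO[C:8](=[CH2:3])[O:4][CH2:9][C:7]#[C:6]CC#N>>CO[C:8]([CH2:3][C:6](CC#N)=[C:7]=[CH2:9])=[O:4]`. As drawn, from left to right, this step is a propargyl Claisen-type [3,3]-sigmatropic rearrangement to an allene.

On the left, C8 carries a methoxy group, O4 and a double bond to the methylene carbon C3. O4 links C8 to the methylene carbon C9. C9 is joined to C7, C7 is triple-bonded to C6, and C6 bears the cyanomethyl group. On the right, C3 is joined to C6, C8 is the carbon of a methyl ester with O4 as its carbonyl oxygen, and C6, C7 and C9 make up the allene. Reading across the arrow, C3-C6 forms and O4-C9 breaks. C8-O4 rises to a double bond, C3-C8 drops to a single bond, C9-C7 rises to a double bond, and C7-C6 drops to a double bond. The reacting atoms C3, C8, O4, C9, C7 and C6 form a ring of six atoms at the transition state.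

From these structures the forecaster reasoned that the methoxy group on C8 would donate into the developing carbonyl. It reasoned that this donation should bring the barrier below that of a plain allyl vinyl ether. The same donation should stretch O4-C9 past its starting length, and C3-C6 would still be long at that point. The forecaster argued that the propargyl partner should push the barrier above the allyl case, since the new bond would form at a linear carbon. The forecaster judged that the cyanomethyl group on C6 would neither help nor hinder the step much. It expected bond breaking and bond making to be both partially advanced, with neither the ester nor the allene complete. The forecaster reasoned that the exothermicity would pull the structure only slightly toward the reactant side. The forecaster concluded that the transition state would be central.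

The optimised structures take up these points one at a time, beginning with the two bonds named by the drawing. For the new carbon-carbon bond they give C3-C6 at 1.52 Å at the product end of the path and C3-C6 at 2.23 Å at the transition state. The forecast of 2.25 Å for C3-C6 is 0.02 Å longer than the calculated value and counts as a hit. For the carbon-oxygen bond that breaks they give O4-C9 at 1.43 Å at the reactant end of the path and O4-C9 at 1.65 Å at the transition state. The forecast of 2.00 Å for O4-C9 is 0.35 Å longer than the calculated value.

Energies are the next question. Here the level is ωB97X-D/def2-TZVP//B3LYP-D3(BJ)/def2-SVP in the gas phase, energies are told in electronic energy and a barrier is measured from the minimum at the reactant end of the path, save where something else is named. The step as drawn carries a -44.1 kcal/mol reaction energy between the minima at the two ends of the path, in electronic energy at ωB97X-D/def2-TZVP//B3LYP-D3(BJ)/def2-SVP in the gas phase. The surrounding medium enters next: going from the gas phase to the SMD (solvation model based on density) continuum model of acetonitrile at B3LYP-D3(BJ)/def2-SVP, in electronic energy, moves the barrier, counted from the reactant at its lowest located minimum, by 0.1 kcal/mol: the two values count as about the same. For the other solvent, going from the gas phase to the SMD (solvation model based on density) continuum model of toluene at B3LYP-D3(BJ)/def2-SVP, in electronic energy, moves the barrier, counted from the reactant at its lowest located minimum, by 0.0 kcal/mol: the two values count as about the same. The height of the saddle point can then be followed across functionals and basis sets. With the saddle point and the minima on both sides kept as optimised at B3LYP-D3(BJ)/def2-SVP, the barrier in electronic energy above the minimum at the reactant end of the path in the gas phase comes to 17.2 kcal/mol at B3LYP-D3(BJ)/def2-SVP, 18.4 kcal/mol at B3LYP/6-31G(d), 15.5 kcal/mol at B3LYP-D3(BJ)/6-31G(d), 21.5 kcal/mol at ωB97X-D/6-311+G(d,p) and 22.2 kcal/mol at ωB97X-D/def2-TZVP. The blind forecast of 29.0 kcal/mol for the barrier in electronic energy above the minimum at the reactant end of the path at ωB97X-D/def2-TZVP//B3LYP-D3(BJ)/def2-SVP in the gas phase lies 6.8 kcal/mol over the calculated value.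

There remains the look of the saddle point itself. Bond orders are Wiberg bond orders in the IAO basis and charges are IAO charges, at B3LYP-D3(BJ)/def2-SVP. At the oxygen of the breaking bond the calculation has O4 with a charge of -0.36 e at the reactant end of the path and O4 with a charge of -0.39 e at the transition state. At the methylene carbon of that bond it has C9 with a charge of -0.05 e at the reactant end of the path and C9 with a charge of -0.08 e at the transition state. The methylene carbon of the new bond shows C3 with a charge of -0.38 e at the reactant end of the path and C3 with a charge of -0.38 e at the transition state, and the alkyne carbon it attaches to shows C6 with a charge of -0.04 e at the reactant end of the path and C6 with a charge of 0.00 e at the transition state.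

The bond orders describe the same structure. The two drawn changes appear as a C3-C6 bond order of 0.31 and an O4-C9 bond order of 0.65. Around the ring the saddle point carries a C8-O4 bond order of 1.24, a C9-C7 bond order of 1.25 and a C3-C8 bond order of 1.46, along with a C7-C6 bond order of 2.43 in the next sentence of the ring's account. Progress can be stated bond by bond. C3-C6 stands at 31% of its change in bond order, and O4-C9 stands at 30% of its change in bond order. On average the two forming and breaking bonds stand at 31% of their change in bond order. C3-C6 and O4-C9 are about equally far along at the transition state, with a synchronicity of 0.99 at the transition state. Along the path the bonds change in one stage. The blind forecast that the transition state would be central does not hold: this is an early transition state.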